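Which bonds are made and which are lost between the two sides of the step `COC(OC)[CH2:6][CH2:5][S@+:9](C)[CH2-:8]>>C[S:9][CH3:8].COC(OC)[CH:6]=[CH2:5]`?

The dimethoxymethyl group sits on C6, and C6 carries two hydrogens, one of them H6. Next to C6 stands the methylene C5, which is bonded to the positively charged sulfur S9 of the reactant `[CH2-:8][S@@+:9](C)[CH2:5][CH2:6]C(OC)OC`. S9 bears a methyl group and is a stereocentre as drawn. C8 is a methylene carbon bonded to S9, and it bears the formal negative charge.

The step drawn here, read from left to right, is an alpha',beta elimination of a free sulfonium ylide over five centres, the ylide carbon taking the beta hydrogen, giving an alkene and a sulfide.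

The product side holds two neutral molecules. One is the sulfide `C[S:9][CH3:8]`, in which S9 carries no positive charge and C8 no negative one. The other is the alkene `COC(OC)[CH:6]=[CH2:5]`, with C5 as its methylene end. One bond is new on the product side: H6-C8 forms, which makes C8 a methyl carbon of the sulfide. Two bonds are gone: H6-C6 breaks, and C5-S9 breaks. C6-C5 rises to a double bond, and C6 is left with one hydrogen. With C5-S9 broken, S9 is bonded to two carbons and is no longer a stereocentre.

The class is one in which one molecule becomes two; everything here is at B3LYP-D3(BJ)/def2-SVP in the gas phase, the geometries and harmonic frequencies too; the two reaction energies told here are taken between the separate, relaxed molecules of the two sides, as the product side's energy less the reactant side's. This step's reaction energy is -27.3 kcal/mol in electronic energy and -28.6 kcal/mol with zero-point energy: a correction of -1.3 kcal/mol. Zero-point energy is what vibrations hold even at absolute zero; two molecules made from one have fewer vibrations together than the one had. Across all classes, over 8,144 computed steps in which one molecule becomes two (none larger than 24 non-hydrogen atoms), around a median of -3.8 kcal/mol, four in five of the corrections lie from -5.0 kcal/mol to -2.4 kcal/mol; a step of an unknown class can go by this: take 3.8 kcal/mol off its electronic reaction energy, give or take 1.4 kcal/mol. Set apart as this class, 50 counted steps show a median correction of -1.2 kcal/mol, with -1.7 kcal/mol to -1.0 kcal/mol for four in five; this step's own correction lies inside that range. With the class known, take 1.2 kcal/mol off a further step's electronic reaction energy to get the one with zero-point energy, with a margin of 0.5 kcal/mol (how far that range reaches from its median); the margins told here describe the correction's spread, not the reaction energy's accuracy. The coarser rule, worked on this step, gives -31.1 kcal/mol where the calculation has -28.6 kcal/mol: 2.5 kcal/mol apart, outside the coarser rule's margin of 1.4 kcal/mol. Worked with the class's median, -27.3 kcal/mol less 1.2 kcal/mol comes to -28.5 kcal/mol, 0.1 kcal/mol from the computed -28.6 kcal/mol, inside the class's margin of 0.5 kcal/mol; the nearer estimate is the class's.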